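What can be said about the barrier of a rearrangement before anything is computed for the molecule itself? The structures come first. The reactant is `N/[C:6](=[N:8]/O)[C:4](=[O:9])[NH:3]O`, a chain in which C6 carries an amino group, is doubly bonded to N8 and is singly bonded to C4. N8 bears a hydroxyl group. C4 is a carbonyl carbon, doubly bonded to O9 and singly bonded to N3, and N3 carries a hydrogen and a hydroxyl group of its own. The product is `N[C:6]([N:8](O)[NH:3]O)=[C:4]=[O:9]`. There N3 has left C4 and sits on N8 instead, with its hydrogen and its hydroxyl group still attached.

Read off the drawings, one bond forms and one bond breaks. N3-N8 forms. N3-C4 breaks. The remaining bonds adjust around this shift. C6-N8 drops to a single bond, and C4-C6 rises to a double bond, so that C4 ends up doubly bonded on both sides, to C6 and to O9, as a ketene carbon. N3, C4, C6 and N8 are the four atoms that form a ring at the transition state, and O9 stays outside that ring. The migrating nitrogen thus travels across a chain of three atoms, from one end to the other.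

How high is the saddle point of such a shift, and where does the product lie? For the energies, what follows is electronic energy at ωB97M-V/def2-TZVP on geometries from B3LYP-D3(BJ)/def2-SVP in the gas phase wherever nothing else is named, with each barrier counted from the minimum at the reactant end of the path. For this molecule the calculation finds a barrier of 85.6 kcal/mol in electronic energy above the minimum at the reactant end of the path at ωB97M-V/def2-TZVP//B3LYP-D3(BJ)/def2-SVP in the gas phase. The two end points are separated by a reaction energy of 59.0 kcal/mol in electronic energy between the minima at the two ends of the path at ωB97M-V/def2-TZVP//B3LYP-D3(BJ)/def2-SVP in the gas phase. As for the place of the saddle point on the path, the saddle point is central.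

Which of these numbers was within reach beforehand? The route to an answer goes through related reactions whose barriers are already in hand.

The members of the class share this much: N3-N8 forms, N3-C4 breaks, and C4-C6 and C4-O9 and C6-N8 change their bond order, from one reactant molecule, in the RGD1 data set, computed anew at B3LYP-D3(BJ)/def2-SVP. Nothing else is shared by rule. The numbers of the class are counted over 43 of the reactions of this class from the RGD1 data set that we have computed anew, each with a path of our own that joins its two ends.

Over this set the count yields a median barrier of the class of 86.4 kcal/mol in electronic energy above the minimum at the reactant end of the path. Toward the bottom of the spread stands a 10th-percentile barrier of the class of 71.1 kcal/mol. What does the card say for the present molecule when that molecule is left out of the count? Here the class card's estimate of 86.5 kcal/mol for the barrier in electronic energy above the minimum at the reactant end of the path at ωB97M-V/def2-TZVP//B3LYP-D3(BJ)/def2-SVP in the gas phase, made without this reaction, came out 0.9 kcal/mol too high. How reliable is this way of estimating over the whole set? The test over the set returns a mean absolute error of 9.7 kcal/mol for the card's own estimate of the barrier in electronic energy (the median of the other members), each member left out in turn.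

The geometry of the saddle point can be approached in the same manner. For the breaking bond the set has a median N3-C4 length of 1.57 Å at the transition states of the class, framed by a 10th-percentile N3-C4 length of 1.55 Å and a 90th-percentile N3-C4 length of 1.95 Å. For the forming bond it has a 90th-percentile N3-N8 length of 1.94 Å. Applied to this reaction, the class card's estimate of 1.81 Å for N3-N8 at the transition state, made without this reaction, came out 0.06 Å too short. For the other bond, the class card's estimate of 1.57 Å for N3-C4 at the transition state, made without this reaction, came out 0.01 Å too long. The optimised saddle point itself has N3-N8 at 1.87 Å and N3-C4 at 1.56 Å at the transition state.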